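Read from the structures as drawn, a trimethylsilyl group sits on one reacting carbon, and a methyl ester and a trifluoromethyl group sit on two others: `C[Si](C)(C)[C:9]#[N+:5][O-:6].COC(=O)[C:7]#[C:3]C(F)(F)F>>COC(=O)[c:7]1[o:6][n:5][c:9]([Si](C)(C)C)[c:3]1C(F)(F)F`. As drawn, from left to right, this step is a 1,3-dipolar cycloaddition of a nitrile oxide to an alkyne.

The nitrile oxide, `C[Si](C)(C)[C:9]#[N+:5][O-:6]`, has a three-atom unit of C9, N5 and O6, with the trimethylsilyl group bound to C9 through silicon. C9 is joined to N5 by a triple bond, N5 bears the formal positive charge, and O6, bonded to N5 alone, bears the formal negative charge. The alkyne, `COC(=O)[C:7]#[C:3]C(F)(F)F`, has C7 and C3 joined by a triple bond. C7 bears the methyl ester through its carbonyl carbon, and C3 bears the trifluoromethyl group. Neither alkyne carbon carries hydrogen, and C9 carries none either. Neither molecule contains a ring.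

The labels pair the ends of the two molecules: C9 meets C3, and O6 meets C7. Two bonds form, C9-C3 and O6-C7, and no bond breaks. The triple bonds C9-N5 and C3-C7 stand in the product as bonds of the ring, each drawn as a double bond in a Kekulé form. N5-O6 is drawn as a single bond on both sides. The product, `COC(=O)[c:7]1[o:6][n:5][c:9]([Si](C)(C)C)[c:3]1C(F)(F)F`, is a neutral molecule with a new five-membered ring of O6, N5, C9, C3 and C7, and its formal charges are gone. In that ring, the carbon with the trimethylsilyl group is bonded to the carbon with the trifluoromethyl group, and the carbon with the ester is bonded to oxygen.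

Gas phase, electronic energies, barriers from the separated molecules; the geometries come from B3LYP-D3(BJ)/def2-SVP. This step's barrier is 16.2 kcal/mol at M06-2X/def2-TZVP and 13.3 kcal/mol at ωB97M-V/def2-TZVP: it moves by -2.9 kcal/mol. Over 111 steps of the class, computed alike, that change has a median of -2.9 kcal/mol; its middle eight tenths run from -3.8 kcal/mol to -1.5 kcal/mol: this step lies inside that span. The barrier at M06-2X/def2-TZVP with the class's median added came within 1.4 kcal/mol of the barrier at ωB97M-V/def2-TZVP in eight of ten or more of these steps: allow for as much on a next step of the class. For this step the sum is 13.3 kcal/mol and the barrier at ωB97M-V/def2-TZVP 13.3 kcal/mol: 0.0 kcal/mol apart, within the allowance; taken as it is, the barrier at M06-2X/def2-TZVP misses that at ωB97M-V/def2-TZVP by 2.9 kcal/mol; this step is one of the 111 steps counted.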